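Bonds to make, bonds to break: take `CC[C:4](=[O:8])/[C:5](C)=[C:2](/C)[O:7][SiH:3](C)C>>CC/[C:4]([O:8][SiH:3](C)C)=[C:5](\C)[C:2](C)=[O:7]` and find them by their labels. O8-Si3 forms and O7-Si3 breaks. As drawn, from left to right, this step is a 1,5-shift of a silyl group between the two oxygens of a silyl enol ether of a 1,3-dicarbonyl compound.

What are you looking at on the left? Walk along the chain from O7: it is joined to C2, C2 to C5, C5 to C4, and C4 to O8. That chain holds five atoms, and Si3 is attached at its O7 end. What does Si3 carry besides O7? One hydrogen and two methyl groups. And the carbons of the chain? C2 bears a methyl group, C5 bears a methyl group, and C4 bears an ethyl group. Where are the double bonds in the reactant? You find one in C5-C2 and one in the ketone group, O8-C4, and O8 carries nothing beyond C4. Now read the drawn geometry: O7 on C2 and C4 on C5 stand on the same side of C5-C2.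

What is new on the right? C4-C5 rises to a double bond, and C5-C2 drops to a single bond. C2-O7 rises to a double bond, which makes C2 a ketone carbon bearing its methyl group. O8-C4 drops to a single bond, and O8 now bears Si3 with its hydrogen and two methyl groups. As drawn, O8 on C4 and C2 on C5 stand on the same side of C4-C5.

The geometries come from B3LYP-D3(BJ)/def2-SVP; the barriers, electronic energies in the gas phase, count from the reactant at its lowest located minimum. +0.8 kcal/mol: by so much this step's barrier moves from B3LYP-D3(BJ)/def2-SVP, 5.4 kcal/mol, to B3LYP-D3(BJ)/def2-TZVP, 6.2 kcal/mol. For that change the class's median is +0.7 kcal/mol over 96 steps computed alike; eight of ten lie between +0.2 kcal/mol and +1.4 kcal/mol; this step lies inside that span. Add the class's median to a barrier at B3LYP-D3(BJ)/def2-SVP: in eight of ten or more of these steps the sum lay within 0.7 kcal/mol of the barrier at B3LYP-D3(BJ)/def2-TZVP; on a next step of the class allow for as much. This step's own sum, 6.1 kcal/mol, misses its barrier at B3LYP-D3(BJ)/def2-TZVP by 0.1 kcal/mol: within the allowance; taken as it is, the barrier at B3LYP-D3(BJ)/def2-SVP misses that at B3LYP-D3(BJ)/def2-TZVP by 0.8 kcal/mol; this step is one of the 96 steps counted.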